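Here is the step on the board today: `FC(F)(F)/[CH:1]=[CH:2]/[CH:5]=[CH2:8].O=C(C(F)(F)F)[CH:6]=[CH2:3]>>O=C(C(F)(F)F)[C@@H:6]1[CH2:8][CH:5]=[CH:2][C@H:1](C(F)(F)F)[CH2:3]1`. What strikes you in these structures? The forecaster reasoned that the trifluoroacetyl group should be a powerful electron acceptor and should lower the empty orbital of the alkene. The step drawn here, read from left to right, is a Diels-Alder reaction. Partner A is `[CH2:8]=[CH:5]/[CH:2]=[CH:1]/C(F)(F)F`, which bears C1, C2, C5 and C8, and partner B is `[CH2:3]=[CH:6]C(=O)C(F)(F)F`, which bears C3 and C6.

Read the drawing with me before we go on. C1 carries the trifluoromethyl group, and C6 carries the trifluoroacetyl group. C8 must bond to C6 and C1 must bond to C3, so two bonds form and a ring of six atoms closes. Inside that ring C5-C2 rises to a double bond, while C8-C5, C2-C1 and C6-C3 each drop to a single bond.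

Now put yourself in front of that drawing with no computer at hand. What would partner A bring to the reaction? The forecaster argued that its trifluoromethyl group would withdraw electrons and would reduce its donor strength. The forecaster concluded that the electronic match would be poorer than with an alkyl diene. How high should the barrier be, then? It should lie below that of an unactivated pair, but it should stay above that of an electron-rich diene.

And the two new bonds, would you draw them alike? The forecaster reasoned that C6 would have the smaller orbital coefficient because it bears the acceptor. C8-C6 should therefore lag, and C1-C3 should form first and be the shorter of the two.

Where on the path should the saddle point lie? The forecaster assumed that both partners would be electronically damped and that the product would be strongly exothermic. It inferred an early transition state from these two things. It pictured both forming bonds still long at that point.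

Let us turn to the calculation. The optimised saddle point has a single imaginary frequency of 399i cm-1. What of the two new bonds? The structure has C8-C6 at 2.58 Å at the transition state. The forecast of 2.55 Å for C8-C6 proved 0.03 Å too short, which counts as a hit. The other new bond comes in with C1-C3 at 2.06 Å. On this distance, the forecast of 2.15 Å for C1-C3 proved 0.09 Å too long, which counts as a hit. For scale, look at the finished ring, with C8-C6 at 1.54 Å at the product end of the path and C1-C3 at 1.54 Å.

How far have these bonds come at the saddle point? By bond order is meant the Wiberg bond order in the IAO basis, by charge the IAO charge, at B3LYP-D3(BJ)/def2-SVP. Bond by bond, the structure carries a bond order of 0.20 for C8-C6 at the transition state and a bond order of 0.46 for C1-C3. Put as progress, C8-C6 has covered 20% of the way to its product bond order, and C1-C3 has covered 46% of the way to its product bond order. The two forming bonds have made 33% of their change in bond order on average. What about the old bonds? Within partner A the calculation shows a bond order of 1.35 for C5-C2, a bond order of 1.59 for C8-C5 and a bond order of 1.41 for C2-C1. Partner B has a bond order of 1.43 for C6-C3. And the motion across the saddle point? C8-C6 makes up 25% of the stretching of the two forming bonds in the imaginary mode, and C1-C3 makes up 75% of the stretching of the two forming bonds in the imaginary mode. Turning to the position of the saddle point on the path, the blind forecast that the transition state would be early holds: the saddle point is early. Along the path the bonds change in one stage.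

Does charge move between the partners? Partner A has given up 0.13 e of charge at the transition state, and partner B has taken up 0.13 e of charge at the transition state.

That brings us to the energies. The level is ωB97M-V/def2-TZVP//B3LYP-D3(BJ)/def2-SVP in the gas phase, the energies are given in electronic energy and a barrier is counted from the separated molecules, unless something else is named. What do the frontier orbitals look like? The gap from the HOMO of partner B to the LUMO of partner A at B3LYP-D3(BJ)/def2-SVP, 6.2 eV, is larger than the gap from the HOMO of partner A to the LUMO of partner B at B3LYP-D3(BJ)/def2-SVP, 4.5 eV. Overall, the step comes with a reaction energy of -47.8 kcal/mol in electronic energy between the separate, relaxed molecules of the two sides at ωB97M-V/def2-TZVP//B3LYP-D3(BJ)/def2-SVP in the gas phase. What does it take to bring the partners to the saddle point? The 18.5 kcal/mol of electronic energy to distort partner A, the 10.1 kcal/mol of electronic energy to distort partner B and the electronic interaction energy of -23.2 kcal/mol between them add up to the barrier of 5.4 kcal/mol in electronic energy above the separated molecules at B3LYP-D3(BJ)/def2-SVP in the gas phase.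

You have been waiting for the barrier itself, so how high is it? With the saddle point and the minima on both sides kept as optimised at B3LYP-D3(BJ)/def2-SVP, the barrier in electronic energy above the separated molecules in the gas phase comes to 5.4 kcal/mol at B3LYP-D3(BJ)/def2-SVP, 16.1 kcal/mol at B3LYP/6-31G(d), 5.1 kcal/mol at B3LYP-D3(BJ)/6-31G(d), 7.6 kcal/mol at M06-2X/6-31G(d) and 13.3 kcal/mol at ωB97M-V/def2-TZVP. The blind forecast of 20.0 kcal/mol for the barrier in electronic energy above the separated molecules at ωB97M-V/def2-TZVP//B3LYP-D3(BJ)/def2-SVP in the gas phase proved 6.7 kcal/mol too high.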